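Take the reaction as drawn, `[CH:1]#[N+:7][CH2-:4].C[N:8](C)/[CH:2]=[CH:9]/C=O>>C[N:8](C)[C@H:2]1[CH2:4][N:7]=[CH:1][C@@H:9]1C=O`, and start with what sits on the carbons that react. In the alkene `C[N:8](C)/[CH:2]=[CH:9]/C=O`, C2 carries the dimethylamino group through N8, and its neighbour across the double bond, C9, carries the formyl group. The two ends of that double bond are therefore different: one bears a nitrogen, the other a carbon with an oxygen double-bonded to it. The other molecule, `[CH:1]#[N+:7][CH2-:4]`, is a chain of three heavy atoms. C1 at one end has a single hydrogen and is tied to N7 by a triple bond, and C4 at the other end is a methylene carbon joined to N7 by a single bond. As drawn, N7 carries a positive charge and C4 a negative one, and the chain has no substituents beyond its hydrogens. The chain has two ends and the alkene has two carbons, so a ring can close by joining end to end.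

The product `C[N:8](C)[C@H:2]1[CH2:4][N:7]=[CH:1][C@@H:9]1C=O` tells which way round this goes: C1 ends up on C9, the carbon with the formyl group, and C4 ends up on C2, the carbon with the dimethylamino group. Two bonds form in the same step, C1-C9 and C4-C2, and C9-C2 drops to a single bond. Count round the product and the ring has five atoms: C2, C4, N7, C1 and C9. Inside that ring, N7 is double-bonded to C1, and the charges drawn on N7 and C4 are gone. The two substituents stay where they were, on neighbouring ring carbons, and C2 and C9 are both stereocentres as drawn. Nothing leaves: every atom of both starting molecules is in the product. In the transition state of this step, the formyl group is s-cis to the reacting C9-C2 double bond.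

No structure was relaxed in a solvent: each number there rests on single points at the gas-phase geometries and is set against the gas phase; energies are electronic, at B3LYP-D3(BJ)/def2-SVP, the barrier counted from the complex of the two partners; 0.5 kcal/mol or less counts as about the same. For this ring closure the calculation finds a barrier of 17.5 kcal/mol in the gas phase. The conductor-like model leaves the barrier unchanged to the tenth of a kcal/mol in acetonitrile and leaves it unchanged to the tenth of a kcal/mol in toluene: both count as about the same as in the gas phase. N8 stays bonded to C2 on both sides of the equation, along with its two methyl groups. SMD raises the barrier by 0.3 kcal/mol in acetonitrile and raises it by 0.2 kcal/mol in toluene: both count as about the same as in the gas phase. The oxygen of the formyl group keeps its double bond to carbon as drawn. Which of the two continuum models is used, the conductor-like one or SMD, moves the barrier by no more than 0.5 kcal/mol for either solvent. C1 keeps its one hydrogen and C4 its two as drawn. Charges are IAO charges. The labelled atoms are the carbons C1, C2, C4 and C9 and the nitrogens N7 and N8, and the bonds changing at them are C1-C9 and C4-C2, which form, C9-C2, which drops to a single bond, C1-N7, which drops to a double bond as drawn, and N7-C4 and N8-C2, which are drawn single on both sides but change in computed bond order. The labelled atoms bear 0.20 e less charge, whatever its sign, at the transition state than at the reactant end of the path. Of every 100 steps computed alike whose labelled atoms bear over 0.10 e less charge, signs aside, at the transition state, acetonitrile in the conductor-like model lowers the barrier in 31, leaves it about the same in 36 and raises it in 33: this step is one of the 36 with about the same barrier; in SMD acetonitrile leaves this step's barrier about the same.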